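`C[Si](C)(C)[N:9]=[N+:4]=[N-:1].CC(=O)N[CH:5]=[CH2:3]>>CC(=O)N[C@H:5]1[N:9]([Si](C)(C)C)[N:4]=[N:1][CH2:3]1`

`C[Si](C)(C)[N:9]=[N+:4]=[N-:1].COC[CH:5]=[CH2:3]>>COC[C@H:5]1[N:9]([Si](C)(C)C)[N:4]=[N:1][CH2:3]1`

Taken from left to right as drawn, the one reaction is a 1,3-dipolar cycloaddition of an azide to an alkene and so is the other.

One change separates the two structures: the group on C5. The acetamido member has the acetamido group there, bonded to C5 through its nitrogen. The methoxymethyl member has the methoxymethyl group there, bonded to C5 through its methylene carbon, with the oxygen one atom further out.

Left-hand side of each member: two separate molecules. One is trimethylsilyl azide, with N9, N4 and N1 in a chain, the silyl group on N9 and formal charges on N4 and N1. The other is an alkene, C5 double-bonded to C3, with C3 as the methylene end. Right-hand side of each member: one molecule, built around a five-membered ring of N9, N4, N1, C3 and C5.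

The bond changes are the same in both members. N9-C5 forms and N1-C3 forms. C5-C3 drops to a single bond, and so does N9-N4. The formal charges on N4 and N1 are gone.

On each side the changed group sits directly on C5, an atom whose bonds change: on the left an alkene carbon, on the right a ring carbon between N9 and C3.

For both members the reaction energy is taken between the separate, relaxed molecules of the two sides, right-hand side less left-hand side; structures are not part of the comparison: reactants and products are those optimised at B3LYP-D3(BJ)/def2-SVP for both levels; which member has the lower, that is the more negative, reaction energy is said only for differences above 1.0 kcal/mol; only the level changes; the reaction energies stay electronic and in the gas phase.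

At B3LYP/def2-SVP the acetamido member shows a reaction energy of -12.9 kcal/mol, the methoxymethyl member one of -17.1 kcal/mol: a difference of 4.2 kcal/mol, and the methoxymethyl member lies lower.

For the reaction energy at B3LYP-D3(BJ)/def2-SVP the calculation returns -22.4 kcal/mol for the acetamido member and -26.0 kcal/mol for the methoxymethyl member: a difference of 3.6 kcal/mol, and the methoxymethyl member lies lower.

Subtracting the acetamido member's reaction energy from the methoxymethyl member's gives the energy of a formal exchange: the methoxymethyl member's reaction forwards, the acetamido member's backwards.

As the level changes, the acetamido member's reaction energy shifts by -9.5 kcal/mol, the methoxymethyl member's by -8.9 kcal/mol; the difference between the two changes by 0.6 kcal/mol, from -4.2 kcal/mol to -3.6 kcal/mol.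

For this class the count runs over 490 pairs, which draw on 505 reactions: a reaction energy shifts by 7.2 kcal/mol in the median, a difference by 0.7 kcal/mol (sizes only); eight in ten differences change by 1.2 kcal/mol at most; for the 353 pairs that can be ranked at B3LYP/def2-SVP, the ranking at B3LYP-D3(BJ)/def2-SVP is the same in 310, reversed in none and too close to call in 43; this pair was itself counted.

Given a further pair from this class, carry the difference at B3LYP/def2-SVP over unchanged; eight times out of ten the difference at B3LYP-D3(BJ)/def2-SVP lies within 1.2 kcal/mol of that; the ranking is kept in 310 of 353 ranked pairs; one reaction energy alone shifts by 7.2 kcal/mol in the median, at least double the 0.7 kcal/mol of a difference; what is measured is the change of level, not the error of either level.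

This pair's own difference changes by 0.6 kcal/mol between the two settings, within the rule's 1.2 kcal/mol; the methoxymethyl member stays the lower member, at B3LYP/def2-SVP and at B3LYP-D3(BJ)/def2-SVP.

How often such an estimate holds was counted on some computed cases of the class; for further cases it may hold less often.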